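Begin at the reactant end of the path, where every bond stands as drawn on the left. Here is the reaction, with its labels: `Fc1cccc([C:6]#[N+:4][N-:3][C:5]2=[C:9]([CH3:1])CCC2)c1>>Fc1cccc(/[CH:6]=[N:4]/[N:3]=[C:5]2/CCC[C:9]2=[CH2:1])c1`.

The step drawn here, read from left to right, is a [1,6] shift of hydrogen from a methyl group, cis to the dipole on the far carbon of the vinyl group, to the nitrile carbon of an N-vinyl nitrile imine, giving an azine. This shift is one of two rival steps of this nitrile imine, and this calculation does not show it to beat the other, ring closure to a 4H-pyrazole.

Read the left-hand structure with me. You have a chain of four atoms: C6, N4, N3 and C5. C6 carries the aryl ring with its fluorine and is tied to N4 by a triple bond. N4 bears the formal plus charge and N3 the formal minus charge. N3 is joined to C5 by a single bond, and C5 is double-bonded to C9. C9 holds the methyl carbon C1, and C1 carries H1. The ring at this end of the molecule has five carbons. Count the atoms from C1 through C9, C5, N3 and N4 to C6 and you have six.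

Now look at the right-hand structure. The former H1 sits on C6, C1 is a methylene end on C9, and the chain C6, N4, N3, C5 has a double bond at each end. So you can read the change straight off the drawing: H1-C6 forms and H1-C1 breaks. C1-C9 rises to a double bond, and C5-N3 rises to a double bond. C9-C5 drops to a single bond, and N4-C6 drops to a double bond.

Two conventions come in here. The level is B3LYP-D3(BJ)/def2-SVP in the gas phase, the energies are given in electronic energy and a barrier is counted from the minimum at the reactant end of the path, unless something else is named. The charges are IAO charges and the bond orders are of Wiberg's kind, in the IAO basis.

Now watch H1 and its distances to C6 and C1. At 3% of the stretch of the path in which the bonds change, the electronic energy at B3LYP-D3(BJ)/def2-SVP in the gas phase is 12.0 kcal/mol above the minimum at the reactant end of the path, with H1-C6 at 1.98 Å (bond order 0.05), H1-C1 at 1.11 Å (0.89).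

Where does the transition state lie? 48% of the stretch of the path in which the bonds change lies before the transition state. How high is it? You are looking at a barrier of 22.8 kcal/mol at B3LYP-D3(BJ)/def2-SVP in the gas phase, in electronic energy, above the minimum at the reactant end of the path, and beside it stands a barrier of 23.6 kcal/mol at ωB97M-V/def2-TZVP//B3LYP-D3(BJ)/def2-SVP in the gas phase, in electronic energy, above the minimum at the reactant end of the path. And how far have the bonds at H1 moved there? At the transition state the two forming and breaking bonds stand, on average, at 47% of their change in bond order; under 40% counts as early and over 60% as late, so it is central; the per cent of the stretch measures something else, the place on the way. The path runs in one stage.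

Beyond the transition state, where does H1 stand? At 76% of the stretch of the path in which the bonds change, the electronic energy at B3LYP-D3(BJ)/def2-SVP in the gas phase is 12.1 kcal/mol above the minimum at the reactant end of the path, with H1-C6 at 1.11 Å (bond order 0.82), H1-C1 at 1.81 Å (0.09).

At 76% of that stretch the path is not yet at its end: the energy there lies 36.0 kcal/mol above the minimum at the product end of the path. The calculation gives a reaction energy of -23.9 kcal/mol at B3LYP-D3(BJ)/def2-SVP in the gas phase, in electronic energy, between the minima at the two ends of the path. B3LYP-D3(BJ)/def2-SVP puts this step's reaction energy too high: on the same geometries ωB97M-V/def2-TZVP gives -31.0 kcal/mol.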